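The cyclopropyl member: `C1CC12[CH:3]=[CH:2][CH:6]=[CH:8]2.C[C:5](C1CC1)=[S:1]>>C[C@@:5]1(C2CC2)[C@@H:3]2C3(CC3)[C@@H:8]([CH:6]=[CH:2]2)[S:1]1`.

The 2-furyl member: `C1CC12[CH:3]=[CH:2][CH:6]=[CH:8]2.C[C:5](c1ccco1)=[S:1]>>C[C@@:5]1(c2ccco2)[C@@H:3]2C3(CC3)[C@@H:8]([CH:6]=[CH:2]2)[S:1]1`.

Each of the two reactions drawn here, read from left to right, is a hetero-Diels-Alder reaction of a diene with a thiocarbonyl compound.

Same in both: the diene `[CH:2]1=[CH:3]C2([CH:8]=[CH:6]1)CC2`, a five-membered carbon ring. C3-C2 and C6-C8 are its two double bonds, and C2-C6 is the single bond between them. The fifth ring atom carries no hydrogen: it is a spiro carbon, joined to C3 and C8 and shared with a cyclopropane ring. Also the same: the partner is a thioketone with the double bond C5-S1 and a methyl group on C5.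

Two bonds form, C3-C5 and C8-S1, and no bond breaks as drawn. C5-S1, C3-C2 and C6-C8 each drop to a single bond, and C2-C6 rises to a double bond.

The one change is the second substituent on C5. The cyclopropyl member has a cyclopropyl group there. The 2-furyl member has a furan ring, bonded through the ring carbon next to its oxygen. Either way, the changed group sits directly on a reacting atom, the carbon that takes the new bond to C3.

Each product is a bridged bicycle with a new six-membered ring running C3, C2, C6, C8, S1, C5. C3 and C8 are the bridgeheads, linked by three bridges: the spiro carbon with its cyclopropane ring, the two alkene carbons C2 and C6, and the pair C5 and S1. The methyl group and the varied group both stay on C5, now a saturated carbon.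

Gaps of 1.0 kcal/mol or less are left uncalled; electronic energy and the level B3LYP-D3(BJ)/def2-SVP apply to every barrier here; the two barriers have the same kind of zero: the separated molecules; the energies in both media rest on the geometries optimised in the gas phase. The cyclopropyl member comes to a barrier of 7.6 kcal/mol in the gas phase, the 2-furyl member to one of 6.3 kcal/mol; the 2-furyl member's is the lower by 1.3 kcal/mol. In a conductor-like polarizable continuum model of toluene one finds a barrier of 8.6 kcal/mol for the cyclopropyl member and of 7.2 kcal/mol for the 2-furyl member: the 2-furyl member has the lower barrier, by 1.4 kcal/mol. Set against the gas phase, the conductor-like model of toluene moves the cyclopropyl member's barrier by +1.0 kcal/mol and the 2-furyl member's by +0.9 kcal/mol; taken as the 2-furyl member's barrier less the cyclopropyl member's, the gap is -1.3 kcal/mol in the gas phase and -1.4 kcal/mol in the conductor-like model of toluene, a move of 0.1 kcal/mol. Across 80 counted pairs of 107 reactions in this class, the sizes of the moves have these medians: 0.4 kcal/mol for a barrier, 0.2 kcal/mol for a gap; for eight of ten gaps the move is 0.4 kcal/mol or less; where the gap is called in the gas phase, in 57 pairs, the order holds in the conductor-like model of toluene in 57, turns in none and is too close to call in none; this pair is among those counted. For a further pair of this class, what the gap is in the gas phase serves as the estimate in the conductor-like model of toluene, and eight of ten stay within 0.4 kcal/mol of that; a single barrier is another matter: its median move, 0.4 kcal/mol, is at least twice the gap's, 0.2 kcal/mol; these numbers are on the change of medium alone, not on how true the continuum model is. Here the gap moves by 0.1 kcal/mol, which is within the allowance of 0.4 kcal/mol; and the order stands: the lower barrier is the 2-furyl member's in the gas phase and in the conductor-like model of toluene.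

How often such an estimate holds was counted on some computed cases of the class; for further cases it may hold less often.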